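The bonds to be made and broken can be read off by their labels here: `CC(=O)[C:7](C)([CH3:3])[Se@:2](C)=[O:6]>>CC(=O)[C:7](C)=[CH2:3].C[Se:2][OH:6]`. The step drawn here, read from left to right, is a selenoxide syn elimination. H3-O6 has to form, and H3-C3 and C7-Se2 have to break. In the starting selenoxide, Se2 carries a methyl group and the oxygen O6 and is bonded to C7. C7 also carries an acetyl group and two methyl groups, one of them C3. H3 passes from C3 to O6. C3-C7 rises to a double bond, and the product is a ketone whose carbonyl carbon sits on C7, with C3 as a methylene end. Se2-O6 drops to a single bond, and the other product has a methyl group on Se2 and the former H3 on O6. At the saddle point the reacting atoms form a ring of five atoms, and the acetyl carbonyl group is s-trans to the forming C3-C7 double bond. As its zero a barrier has the reactant at its lowest located minimum; all barriers rest on electronic energies from B3LYP-D3(BJ)/def2-SVP; a solvent model enters by single points alone, on the geometries optimised in the gas phase. The barrier of this step is 17.0 kcal/mol in a conductor-like polarizable continuum model of acetonitrile, 16.7 kcal/mol in the SMD (solvation model based on density) continuum model of acetonitrile: the change of model shifts the barrier by -0.3 kcal/mol. Looking at all 148 counted steps of this class, a median shift of -0.4 kcal/mol is found, and a span of -0.7 kcal/mol to -0.1 kcal/mol for eight of ten; this step belongs to those counted and lies within that span. As for a further step of this class, take 0.4 kcal/mol off its barrier in the conductor-like model of acetonitrile to estimate the one in the SMD model of acetonitrile, in most cases within 0.3 kcal/mol, the farthest that the span runs from its median; the margin speaks of the shift alone and leaves open whether either model is right; at 0.3 kcal/mol the margin is over half of the median's 0.4 kcal/mol: the rule says which way the barrier shifts rather than how far. On the present step 17.0 kcal/mol less 0.4 kcal/mol comes out at 16.6 kcal/mol; computed in the SMD model of acetonitrile, the barrier is 16.7 kcal/mol, a distance of 0.1 kcal/mol, inside the margin; had nothing been taken off, 0.3 kcal/mol would lie between the two.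

How often such an estimate holds was counted on some computed cases of the class; for further cases it may hold less often.

On the same geometries the more reliable ωB97M-V/def2-TZVP puts this step's gas-phase barrier 8.8 kcal/mol higher than B3LYP-D3(BJ)/def2-SVP does.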